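Which bonds change in the step `C=[C-:7]/[N+:6](=[N:1]/C)[CH3:3]>>C=[C:7](/[N:6]=[N:1]/C)[CH3:3]`, and how high is its barrier? Sorted by what happens to the bonds, this step stands with steps that start from one molecule, from a public data set, recomputed at one level, in which likewise a carbon-carbon bond forms and a carbon-nitrogen bond breaks. The class takes in which changing bonds share an atom and leaves out all else in a structure; in size the members go up to 10 non-hydrogen atoms. In the reactant, an open-chain molecule of six non-hydrogen atoms, C7 bears a terminal methylene group through a carbon-carbon double bond and is joined on its other side to N6; it has no hydrogen and is drawn with a formal negative charge. N6, next to it, is drawn with a formal positive charge and bears the methyl carbon C3, besides its double bond to N1, which carries a second methyl group. Reactant and product are isomers. C3-C7 forms and C3-N6 breaks, and C3 is the atom that these two bonds share. C7 and N6 are directly bonded, so the methyl group of C3 passes between neighbouring atoms. The product has C3-C7 as its new bond: C7 now bears the methyl group, the methylene group and N6, and N6 now bears C7 and N1, each with no formal charge. In this class one molecule passes through the saddle point; level, geometries and harmonic frequencies: B3LYP-D3(BJ)/def2-SVP, gas phase; both barriers count from the minimum at the reactant end of the path. A barrier with zero-point energy is the electronic barrier plus the change in the energy that vibrations retain at absolute zero. -3.3 kcal/mol: that is the correction of this step, whose barrier is 38.4 kcal/mol in electronic energy and 35.1 kcal/mol with zero-point energy. In the 135 steps counted for this class the median correction is -1.7 kcal/mol, four in five from -2.8 kcal/mol to -1.0 kcal/mol; this step's correction lies under that range. To estimate a further step of this class, take 1.7 kcal/mol off its electronic barrier and expect to be within 1.1 kcal/mol, as for at least four in five counted steps. For this step the median correction gives 36.7 kcal/mol, the computed barrier 35.1 kcal/mol: a gap of 1.6 kcal/mol, outside the margin.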